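`[H]/N=[C:9](/C)[CH:1]1/[C:7](=N/[H])[CH2:4]1`

C1 of the three-membered ring carries the imine carbon C9, which itself bears a methyl group and a nitrogen. Next to C1 stands C7, a ring carbon with an exocyclic double bond to nitrogen, and C4 is the methylene carbon of the ring, bonded to both C1 and C7. The reaction as drawn is `[H]/N=[C:9](/C)[CH:1]1/[C:7](=N/[H])[CH2:4]1>>[H]/N=[C:9](/C)[CH2:4][CH:1]=[C:7]=N`. C4-C9 forms, while C1-C9 and C4-C7 break, so the ring opens and the group on C1 moves over to C4. C1-C7 rises to a double bond. On the product side C4 stands between C9 and C1, and C1, C7 and the nitrogen form a chain of cumulated double bonds. C9 keeps its methyl group and its imine nitrogen.

What would one expect from these structures alone? The forecaster reasoned that the stretching of C4-C7 would unlock the ring and make the migration favourable. C4-C7 should lengthen first, and C1-C9 should loosen before C4-C9 has formed to any real degree. The forecaster expected a path in two stages through a stretched, diradical-like region. The forecaster judged a shift of this kind to be costly. The forecaster reasoned that bond breaking and bond making would be comparable and that the transition state would be central.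

Three bonds need watching along the path: C4-C9, C1-C9 and C4-C7. Bond orders are Wiberg bond orders in the IAO basis. The level is B3LYP-D3(BJ)/def2-SVP in the gas phase and the energies are given in electronic energy, unless something else is named; a barrier is counted from the minimum at the reactant end of the path. The atoms to look at are C4 and C9, with C1 beside them. In the calculation, 23% into the stretch of the path in which the bonds change, the electronic energy at B3LYP-D3(BJ)/def2-SVP in the gas phase stands at 75.2 kcal/mol above the minimum at the reactant end of the path; C4-C9 is 1.80 Å long (bond order 0.50), C1-C9 is 1.71 Å long (0.72), C4-C7 is 1.49 Å long (0.92). The forecast that C4-C7 would lengthen first does not hold.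

Where does the transition state lie? The transition state lies at 35% of the stretch of the path in which the bonds change. On its position, the blind forecast that the transition state would be central holds: the three forming and breaking bonds have made 45% of their change in bond order at the transition state, on average: by that measure (under 40% early, over 60% late) it is central; where it lies on the way, in per cent of the stretch, is another measure.

How high does it stand? The calculation gives a barrier in electronic energy above the minimum at the reactant end of the path at ωB97M-V/def2-TZVP//B3LYP-D3(BJ)/def2-SVP in the gas phase that comes to 78.8 kcal/mol. Beside that value stands a barrier in electronic energy above the minimum at the reactant end of the path at B3LYP-D3(BJ)/def2-SVP in the gas phase that comes to 79.4 kcal/mol. The blind forecast of 38.0 kcal/mol for the barrier in electronic energy above the minimum at the reactant end of the path at B3LYP-D3(BJ)/def2-SVP in the gas phase came out 41.4 kcal/mol too low.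

Do the bonds change together or one after the other? Along the path C4-C7 lags behind C4-C9. The blind forecast that C1-C9 would change before C4-C9 along the path is one that the numbers lean against: they put C4-C9 ahead, though not by enough on every measure for a firm call. As for the form of the path, the forecast that the path would run in two stages does not hold: the path runs in one stage.

What remains of C4-C7 and C1-C9 further along? On the computed path, 76% into the stretch of the path in which the bonds change, the electronic energy at B3LYP-D3(BJ)/def2-SVP in the gas phase stands at 61.6 kcal/mol above the minimum at the reactant end of the path; C4-C9 is 1.50 Å long (bond order 0.98), C1-C9 is 2.29 Å long (0.07), C4-C7 is 1.85 Å long (0.40). The point at 76% of that stretch is not the path's end: its energy stands 71.8 kcal/mol above the minimum at the product end of the path. The whole step comes with a reaction energy in electronic energy between the minima at the two ends of the path at B3LYP-D3(BJ)/def2-SVP in the gas phase that comes to -10.2 kcal/mol.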